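`CC(=O)[C:8]1=[C:5](C(C)(C)C)[O:2][C:3](=[O:9])[C:10]1=[O:4]`

What does a trifluoroacetyl group on C8, in place of an acetyl group, do to the step in which the ring gives off carbon monoxide? The single change lies inside that group: the acetyl member `CC(=O)C1=C(C(C)(C)C)OC(=O)C1=O` has three hydrogens on the carbon beyond its carbonyl, and the trifluoroacetyl member `CC(C)(C)C1=C(C(=O)C(F)(F)F)C(=O)C(=O)O1` has three fluorines there. All the rest of the two molecules is identical, down to the tert-butyl group and the five-membered ring itself.

Next come the reacting atoms, read from the drawn reaction of the trifluoroacetyl member, `CC(C)(C)[C:5]1=[C:8](C(=O)C(F)(F)F)[C:10](=[O:4])[C:3](=[O:9])[O:2]1>>CC(C)(C)[C:5]([C:8](C(=O)C(F)(F)F)=[C:10]=[O:4])=[O:2].[C-:3]#[O+:9]`. O2-C3 breaks and C3-C10 breaks, and C3 leaves with O9 as carbon monoxide. The ring opens. O2-C5 rises to a double bond, C10-C8 rises to a double bond, C3-O9 rises to a triple bond, and C8-C5 drops to a single bond. The acetyl member has the same list of changing bonds.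

The varied group stands on C8. C8 neither gains nor loses a bond as such; two of its bonds change order. C8 is joined to C10, an atom that loses C3-C10. From C8, the other breaking bond, O2-C3, is reached through C5. The fluorines themselves stand two carbons away from C8.

Three questions open up. Does the barrier change with the group? Does the breaking of C3-C10 or of O2-C3 respond at the transition state? Where does the step end?

For the energies that follow, unless something else is named, an energy here is an electronic energy at ωB97M-V/def2-TZVP on geometries from B3LYP-D3(BJ)/def2-SVP in the gas phase, and a barrier is counted from the reactant at its lowest located minimum. In the calculation, from the acetyl member to the trifluoroacetyl member the barrier in electronic energy above the reactant at its lowest located minimum at ωB97M-V/def2-TZVP//B3LYP-D3(BJ)/def2-SVP in the gas phase goes down by 1.9 kcal/mol, from 31.7 kcal/mol to 29.8 kcal/mol.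

Now the two transition states. Charges are IAO charges and bond orders are Wiberg bond orders in the IAO basis, at B3LYP-D3(BJ)/def2-SVP. The bond to ask about is C3-C10, on the atom next to C8, and beside it stands O2-C3. Which of the two has come further in each member? The calculation finds that O2-C3 is further along than C3-C10 at the transition state of the trifluoroacetyl member, and at the transition state of the acetyl member, C3-C10 is less advanced than O2-C3.

How long are these two bonds, and what charge sits on the atoms they join? The two members are about the same in the O2-C3 distance, the C3-C10 distance, the charge on O2, the charge on C3 and the charge on C10, all at the transition state. And where do the saddle points stand on the path? The transition state is late in both members.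

Where the step ends is the next question, with the open-chain products `CC(C)(C)C(=O)C(=C=O)C(=O)C(F)(F)F` and `CC(=O)C(=C=O)C(=O)C(C)(C)C` each set beside carbon monoxide, `[C-]#[O+]`. As computed, the reaction energy in electronic energy between the separate, relaxed molecules of the two sides at ωB97M-V/def2-TZVP//B3LYP-D3(BJ)/def2-SVP in the gas phase for the acetyl member, 12.4 kcal/mol, is higher than that for the trifluoroacetyl member, 11.1 kcal/mol.

One question is left: how do the two barriers stand at the level of the geometries? By the same calculation, the barrier in electronic energy above the reactant at its lowest located minimum at B3LYP-D3(BJ)/def2-SVP in the gas phase for the trifluoroacetyl member, 31.3 kcal/mol, is lower than that for the acetyl member, 33.2 kcal/mol.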